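In `c1coc([C:1](COC/[CH:8]=[CH:2]/[CH:5]=[CH2:4])=[CH2:6])n1>>c1coc([C@@:1]23COC[C@H:8]2[CH:2]=[CH:5][CH2:4][CH2:6]3)n1`, the bonds to be made are C4-C6 and C8-C1. As drawn, from left to right, this step is an intramolecular Diels-Alder reaction. The reactant is an open chain with two unsaturated parts. In the diene, C8 is double-bonded to C2, C2 is singly bonded to C5, and C5 is double-bonded to the terminal methylene carbon C4. In the alkene, C1 is double-bonded to the terminal methylene carbon C6. C1 also bears an oxazole ring, attached through the ring carbon that lies between its oxygen and its nitrogen. A tether of three atoms, methylene, ether oxygen and methylene, links C1 to C8. The product is a bicycle whose two rings share the new bond C8-C1. The six-membered carbocycle runs through C1, C8, C2, C5, C4 and C6, and the five-membered ring holds C1, C8 and the three tether atoms. What is gone are three double bonds: C2-C8 drops to a single bond, C4-C5 drops to a single bond, and C6-C1 drops to a single bond. C5-C2 rises to a double bond. In the product C1 carries no hydrogen, C8 carries one, and C4 and C6 are methylene carbons. The two levels differ in how the energy is computed, not in the structures: the geometries are those of B3LYP-D3(BJ)/def2-SVP; a reaction energy is the difference between the reactant and the product, each at its lowest located minimum; all energies are electronic energies in the gas phase. The reaction energy of this step is -27.1 kcal/mol at M06-2X/def2-TZVP, -31.6 kcal/mol at ωB97M-V/def2-TZVP; that is a shift of -4.5 kcal/mol. Among the 360 steps counted for this class, shifts run from -4.0 kcal/mol to -2.5 kcal/mol in eight cases of ten, with a median of -3.2 kcal/mol; this step, one of those counted, lies under that span. For a further step in this class, take 3.2 kcal/mol off its reaction energy at M06-2X/def2-TZVP to estimate the one at ωB97M-V/def2-TZVP, with a margin of 0.8 kcal/mol (how far that span reaches from its median); what the margin covers is the shift's spread among the counted steps, not the error of either level. For this step the rule yields -27.1 kcal/mol less 3.2 kcal/mol, that is -30.3 kcal/mol; at ωB97M-V/def2-TZVP the calculation gives -31.6 kcal/mol; the difference, 1.3 kcal/mol, is outside the margin.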